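Question: which bonds change in `O=c1o[cH:9][cH:7][cH:2][c:4]1C(F)(F)F.c1csc([C:6]#[CH:3])c1>>O=C1O[C@H:9]2[CH:7]=[CH:2][C@:4]1(C(F)(F)F)[C:6](c1cccs1)=[CH:3]2`, and how high is the barrier of this step?

The step drawn here, read from left to right, is a Diels-Alder reaction of a 2-pyrone with an alkyne.

Answer. In the pyrone `O=c1o[cH:9][cH:7][cH:2][c:4]1C(F)(F)F`, a six-membered ring, the trifluoromethyl group sits on C4, and C4 is also bonded to the carbonyl carbon of the ring. C9 bears one hydrogen and is bonded to the ring oxygen. C7 and C2 lie between C9 and C4, each with one hydrogen. The four carbons C9, C7, C2 and C4 are the diene of this step, while the carbonyl carbon and the ring oxygen stand outside it and link C4 to C9 as a ring ester. In the alkyne `[CH:3]#[C:6]c1cccs1`, C6 bears a thiophene ring, joined through a carbon next to sulfur, and C3 is the terminal carbon with its one hydrogen.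

Two bonds form, C4-C6 and C9-C3. The alkyne carbon that bears the thiophene ring thus becomes bonded to the ring carbon that bears the trifluoromethyl group, and the terminal alkyne carbon to the ring carbon next to the ring oxygen. In the same step, C4-C2 and C7-C9 drop to single bonds and C2-C7 rises to a double bond. C6-C3, a triple bond in the alkyne, is a double bond in the product.

The product is `O=C1O[C@H:9]2[CH:7]=[CH:2][C@:4]1(C(F)(F)F)[C:6](c1cccs1)=[CH:3]2`. New in it is a six-membered carbon ring of C4, C2, C7, C9, C3 and C6, with double bonds at C2-C7 and C6-C3, and the ring ester bridges C4 and C9 across it. C4 now bears the trifluoromethyl group, the carbonyl carbon, C2 and C6; C9 bears the ring oxygen, its hydrogen, C7 and C3.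

Both barriers count from the separated molecules, at B3LYP-D3(BJ)/def2-SVP in the gas phase, with geometries and harmonic frequencies of that level; in this class two molecules meet at the saddle point.

The energy that vibrations keep at absolute zero, the zero-point energy, differs between starting point and saddle point: that difference is added.

A correction of +0.5 kcal/mol leads from 14.1 kcal/mol in electronic energy to 14.6 kcal/mol with zero-point energy.

Over 157 counted reactions of the class: a median of +0.7 kcal/mol, +0.5 kcal/mol to +1.0 kcal/mol for four in five.

A margin of 0.3 kcal/mol around the electronic barrier plus 0.7 kcal/mol took in at least four in five of these reactions: keep it for a further reaction.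

14.1 kcal/mol plus 0.7 kcal/mol makes 14.8 kcal/mol; computed: 14.6 kcal/mol; the gap, 0.2 kcal/mol, lies inside the margin. With the geometries unchanged, a better level, ωB97M-V/def2-TZVP, gives this step an electronic barrier of 24.0 kcal/mol.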